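`CC(C)[O:4][C:9]1(CC2CC2)[N:7]=[N:3]1`

The molecule holds a three-membered ring of one carbon and two nitrogens. That carbon is C9, and the nitrogens N7 and N3 are joined by a double bond. C9 also carries an isopropoxy group through O4, and a cyclopropylmethyl chain. The step as drawn is `CC(C)[O:4][C:9]1(CC2CC2)[N:7]=[N:3]1>>CC(C)[O:4][C:9]CC1CC1.[N:7]#[N:3]`.

As drawn, from left to right, this step is a loss of dinitrogen from a diazirine to a carbene.

C9-N7 and C9-N3 break in the drawing, N7 and N3 leave as dinitrogen, and C9 stays with O4 and the cyclopropylmethyl chain. How high is the saddle point on the way there? One saddle point can be quoted as several numbers, so which of them is meant by "the barrier"?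

The plainest answer needs a convention. Unless something else is named, an energy here is an electronic energy at ωB97M-V/def2-TZVP on geometries from B3LYP-D3(BJ)/def2-SVP in the gas phase and a barrier is counted from the reactant at its lowest located minimum. On that count the step has a barrier that comes to 30.5 kcal/mol in electronic energy above the reactant at its lowest located minimum at ωB97M-V/def2-TZVP//B3LYP-D3(BJ)/def2-SVP in the gas phase.

What happens when the vibrations of the molecule enter? Zero-point energy is the first term to come in, and with it the step has a barrier that comes to 28.3 kcal/mol in electronic energy with zero-point energy above the reactant at its lowest located minimum at ωB97M-V/def2-TZVP//B3LYP-D3(BJ)/def2-SVP in the gas phase. As a shift, the barrier, counted from the reactant at its lowest located minimum, falls by 2.2 kcal/mol when electronic energy with zero-point energy takes the place of electronic energy at B3LYP-D3(BJ)/def2-SVP in the gas phase.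

And the enthalpy? The enthalpy of activation is the heat content of the saddle point minus that of the reactant, with the thermal motion of both included. For this step the calculation finds a barrier that comes to 28.5 kcal/mol in enthalpy above the reactant at its lowest located minimum at ωB97M-V/def2-TZVP//B3LYP-D3(BJ)/def2-SVP in the gas phase. Written as a difference, the barrier, counted from the reactant at its lowest located minimum, falls by 2.0 kcal/mol when enthalpy takes the place of electronic energy at B3LYP-D3(BJ)/def2-SVP in the gas phase.

Where does the free energy place the saddle point? The step comes out with a barrier that comes to 28.2 kcal/mol in free energy (harmonic, 1 atm) above the reactant at its lowest located minimum at ωB97M-V/def2-TZVP//B3LYP-D3(BJ)/def2-SVP in the gas phase. Taken as a shift, the barrier, counted from the reactant at its lowest located minimum, falls by 2.3 kcal/mol when free energy (harmonic, 1 atm) takes the place of electronic energy at B3LYP-D3(BJ)/def2-SVP in the gas phase.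

How do the low modes enter? Their other treatment gives a barrier that comes to 28.1 kcal/mol in free energy (low modes after Grimme, 1 atm) above the reactant at its lowest located minimum at ωB97M-V/def2-TZVP//B3LYP-D3(BJ)/def2-SVP in the gas phase. The matching shift is this: the barrier, counted from the reactant at its lowest located minimum, falls by 2.4 kcal/mol when free energy (low modes after Grimme, 1 atm) takes the place of electronic energy at B3LYP-D3(BJ)/def2-SVP in the gas phase.

Which standard state is meant? On the concentration scale the step has a barrier that comes to 28.2 kcal/mol in free energy (harmonic, 1 M) above the reactant at its lowest located minimum at ωB97M-V/def2-TZVP//B3LYP-D3(BJ)/def2-SVP in the gas phase. With the other treatment of the low modes on that scale, the calculation arrives at a barrier that comes to 28.1 kcal/mol in free energy (low modes after Grimme, 1 M) above the reactant at its lowest located minimum at ωB97M-V/def2-TZVP//B3LYP-D3(BJ)/def2-SVP in the gas phase.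

From where is all this counted? Each of these barriers starts from the reactant at its lowest located minimum. The reactant end of the path is a minimum as well, and a starting point of its own. Counted from there, the step has a barrier that comes to 29.5 kcal/mol in electronic energy above the minimum at the reactant end of the path at ωB97M-V/def2-TZVP//B3LYP-D3(BJ)/def2-SVP in the gas phase.

Where does the step lead? It leads to the carbene on C9 and free dinitrogen.

The step has a -2.5 kcal/mol reaction energy in electronic energy between the minima at the two ends of the path at ωB97M-V/def2-TZVP//B3LYP-D3(BJ)/def2-SVP in the gas phase.

The step also has a 2.4 kcal/mol reaction energy in electronic energy between the minima at the two ends of the path at B3LYP-D3(BJ)/def2-SVP in the gas phase.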